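`C[N:1]1[C:5](=O)[CH:6]1[C:2](=O)O`

Which bonds have to be made and broken between N1, C2, C5 and C6 in `C[N:1]1[C:5](=O)[CH:6]1[C:2](=O)O>>C[N:1]([C:2](=O)O)[CH:6]=[C:5]=O`? The steps classed with this one are steps that start from one molecule, taken from two public data sets and computed anew; they share one pattern of bonds with it: a carbon-nitrogen bond forms, a carbon-carbon bond breaks, a carbon-nitrogen bond breaks and a carbon-carbon single bond becomes a double bond. In the steps of one class the same bonds change and the same ones share an atom; the members have at most 10 non-hydrogen atoms.

What is the reactant? It is a lactam with a three-membered ring of N1, C5 and C6. C5 is the ring carbonyl carbon, bonded to N1, to C6 and to its oxygen.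

What sits at the other reacting atoms? N1 bears a methyl group and has no hydrogen. C6 bears one hydrogen and a carboxylic acid group, and the carbon of that group is C2.

Which bonds change, and how? N1-C2 forms, and C6-C2 breaks: the carboxylic acid group passes from C6 to N1. N1-C5 breaks, which opens the three-membered ring. C6-C5 rises to a double bond. At the saddle point the reacting atoms N1, C2, C5 and C6 form a ring of four atoms.

What is new in the product? It is an open chain and a ketene: C5 now bears double bonds to C6 and to its oxygen. N1 now bears the carboxylic acid group, which makes the molecule a carbamic acid as well.

The geometries come from B3LYP-D3(BJ)/def2-SVP; the barriers, electronic energies in the gas phase, count from the minimum at the reactant end of the path. This step's barrier is 56.7 kcal/mol at B3LYP/def2-SVP and 55.7 kcal/mol at B3LYP-D3(BJ)/def2-SVP: it moves by -1.0 kcal/mol. Eight of ten of the 419 steps of its class computed alike show a move between -1.5 kcal/mol and +0.1 kcal/mol, with a median of -0.5 kcal/mol: this step lies inside that span. A small median move, -0.5 kcal/mol: the allowance is what to mind; take the barrier at B3LYP/def2-SVP of a next step computed alike and add the median of its class; the barrier at B3LYP-D3(BJ)/def2-SVP should lie within 1.0 kcal/mol of that: in the class itself that held for eight of ten or more of the steps. This step itself: 56.7 kcal/mol at B3LYP/def2-SVP against 55.7 kcal/mol at B3LYP-D3(BJ)/def2-SVP, 1.0 kcal/mol apart; with the median added 56.2 kcal/mol, 0.5 kcal/mol apart: within the allowance. This step belongs to the 419 steps counted.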